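What is the barrier of the step `COC[C:8]#[N+:3][CH-:9][C:5](C)=[CH2:2]>>COC[C:8]1=[N:3][CH:9]=[C:5](C)[CH2:2]1`, given that one saddle point can be quoted as several different numbers, all correct? One bond has to be made: C8-C2 forms, and the drawing marks no bond as broken. Around that new bond, C8-N3 drops from a triple to a double bond, C9-C5 rises to a double bond and C5-C2 drops to a single bond. In the reactant, N3 carries a formal positive charge and C9 a formal negative one; the product carries neither. C8 bears the methoxymethyl group, C5 bears a methyl group, and C2 is the methylene end of the vinyl unit. The product holds a five-membered ring. The step drawn here, read from left to right, is a 1,5-electrocyclisation of a C-vinyl nitrile ylide.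

How high is the climb to the saddle point of this closure? How far does the number move when the kind of energy changes, and how far when the level changes on the same geometries?

The setting, unless another is named: electronic energy, ωB97M-V/def2-TZVP//B3LYP-D3(BJ)/def2-SVP, the gas phase, with a barrier measured from the reactant at its lowest located minimum. In this setting, the calculation finds a barrier that comes to 11.3 kcal/mol above the reactant at its lowest located minimum, in electronic energy at ωB97M-V/def2-TZVP//B3LYP-D3(BJ)/def2-SVP in the gas phase.

The kinds of energy come first. With zero-point energy, the closure has a barrier that comes to 11.1 kcal/mol above the reactant at its lowest located minimum, in electronic energy with zero-point energy at ωB97M-V/def2-TZVP//B3LYP-D3(BJ)/def2-SVP in the gas phase. The enthalpy of the same saddle point gives a barrier that comes to 10.5 kcal/mol above the reactant at its lowest located minimum, in enthalpy at ωB97M-V/def2-TZVP//B3LYP-D3(BJ)/def2-SVP in the gas phase.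

The free energy of activation is the free-energy difference between the saddle point and the reactant at a given temperature and standard state, the quantity that enters the rate constant of transition state theory. The harmonic treatment gives a barrier that comes to 11.9 kcal/mol above the reactant at its lowest located minimum, in free energy (harmonic, 1 atm) at ωB97M-V/def2-TZVP//B3LYP-D3(BJ)/def2-SVP in the gas phase. Treating the low modes after Grimme gives a barrier that comes to 11.6 kcal/mol above the reactant at its lowest located minimum, in free energy (low modes after Grimme, 1 atm) at ωB97M-V/def2-TZVP//B3LYP-D3(BJ)/def2-SVP in the gas phase. What happens on a change of standard state? The harmonic treatment then has a barrier that comes to 11.9 kcal/mol above the reactant at its lowest located minimum, in free energy (harmonic, 1 M) at ωB97M-V/def2-TZVP//B3LYP-D3(BJ)/def2-SVP in the gas phase, and the Grimme treatment has a barrier that comes to 11.6 kcal/mol above the reactant at its lowest located minimum, in free energy (low modes after Grimme, 1 M) at ωB97M-V/def2-TZVP//B3LYP-D3(BJ)/def2-SVP in the gas phase.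

Now the geometries stay fixed and the level changes. Side by side, the barrier in electronic energy above the reactant at its lowest located minimum in the gas phase, always with the saddle point and the minima on both sides as optimised at B3LYP-D3(BJ)/def2-SVP, comes to 13.1 kcal/mol at B3LYP-D3(BJ)/def2-SVP, 14.6 kcal/mol at M06-2X/def2-TZVP, 12.3 kcal/mol at ωB97X-D/6-311+G(d,p), 12.7 kcal/mol at ωB97X-D/def2-SVP and 11.3 kcal/mol at ωB97M-V/def2-TZVP. Set against the geometry's own level, in electronic energy in the gas phase, the change from B3LYP-D3(BJ)/def2-SVP to M06-2X/def2-TZVP//B3LYP-D3(BJ)/def2-SVP raises the barrier, counted from the reactant at its lowest located minimum, by 1.5 kcal/mol. On the same comparison, in electronic energy in the gas phase, the change from B3LYP-D3(BJ)/def2-SVP to ωB97X-D/def2-SVP//B3LYP-D3(BJ)/def2-SVP moves the barrier, counted from the reactant at its lowest located minimum, by 0.4 kcal/mol: the two values count as about the same. The remaining level completes the comparison: in electronic energy in the gas phase, the change from B3LYP-D3(BJ)/def2-SVP to ωB97X-D/6-311+G(d,p)//B3LYP-D3(BJ)/def2-SVP moves the barrier, counted from the reactant at its lowest located minimum, by 0.8 kcal/mol: the two values count as about the same.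

Where does the step lead? The closure has a reaction energy that comes to -41.6 kcal/mol between the minima at the two ends of the path, in electronic energy at B3LYP-D3(BJ)/def2-SVP in the gas phase. The step shows a reaction energy that comes to -49.7 kcal/mol between the minima at the two ends of the path, in electronic energy at ωB97M-V/def2-TZVP//B3LYP-D3(BJ)/def2-SVP in the gas phase.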